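Two neighbouring carbons of the dienophile carry the groups that frame this series: `CC(=O)/[CH:5]=[CH:4]/C(F)(F)F` has an acetyl group on C5 and a trifluoromethyl group on C4, and these two carbons are joined by the double bond that reacts. The diene of the bromo member is `Br/[CH:7]=[CH:2]/[CH:8]=[CH2:9]`. Its C9 is a bare methylene end, C7 at the opposite end bears the bromine atom, and C2 and C8 lie between them. The whole step, as drawn for this member, is `Br/[CH:7]=[CH:2]/[CH:8]=[CH2:9].CC(=O)/[CH:5]=[CH:4]/C(F)(F)F>>CC(=O)[C@H:5]1[CH2:9][CH:8]=[CH:2][C@@H:7](Br)[C@@H:4]1C(F)(F)F`. Two bonds form, C9-C5 and C7-C4, and a six-membered ring closes. In the same step C8-C2 rises to a double bond. C9-C8 drops to a single bond, C2-C7 likewise drops to a single bond, and C5-C4 drops to a single bond as well.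

The four members differ at one place, the group on C7, and the dienophile stays the same throughout. The fluoro member has `[CH2:9]=[CH:8]/[CH:2]=[CH:7]/F`, the chloro member has `[CH2:9]=[CH:8]/[CH:2]=[CH:7]/Cl`, and the nitro member has `[CH2:9]=[CH:8]/[CH:2]=[CH:7]/[N+](=O)[O-]`. Three members hold a halogen atom directly on C7, and the nitro member holds a formally positive nitrogen there, bearing two oxygens. The varied group thus sits on a reacting atom itself. In each product it stands on the ring carbon bonded to C4, the carbon with the trifluoromethyl group. In all four members the reacting atoms form a ring of six atoms at the transition state.

The forecaster reasoned that the electron-poor dienophile would make the barrier depend mainly on how electron-rich the diene is. It expected the nitro group to drain the diene's pi system and give clearly the highest barrier. The forecaster thought that chlorine and bromine would raise the diene's filled orbital through their lone pairs more than fluorine would. Fluorine's inductive withdrawal should largely cancel its donation and leave the fluoro member above the heavier halogens. Bromine's size near the trifluoromethyl group on C4 was expected to place the bromo member slightly above the chloro member.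

The setting, unless another is named: electronic energy, ωB97M-V/def2-TZVP//B3LYP-D3(BJ)/def2-SVP, the gas phase; a barrier is measured from the separated molecules. The blind forecast that the barriers would rise in the order the chloro member, the bromo member, the fluoro member and the nitro member does not hold: in rising order of the barrier in electronic energy above the separated molecules at ωB97M-V/def2-TZVP//B3LYP-D3(BJ)/def2-SVP in the gas phase: the fluoro member, 14.6 kcal/mol; the chloro member, 15.9 kcal/mol, and the bromo member, 16.0 kcal/mol, and the nitro member, 16.6 kcal/mol, about the same. The calculation puts the spread of the series at a range of 2.0 kcal/mol between the lowest and the highest value of the barrier in electronic energy above the separated molecules at ωB97M-V/def2-TZVP//B3LYP-D3(BJ)/def2-SVP in the gas phase in the series.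

Which other quantity changes from member to member? The reaction energy is the first to ask about. The computed step carries a reaction energy of -47.3 kcal/mol in electronic energy between the separate, relaxed molecules of the two sides at ωB97M-V/def2-TZVP//B3LYP-D3(BJ)/def2-SVP in the gas phase for the fluoro member. Beside it stands a reaction energy of -46.7 kcal/mol in electronic energy between the separate, relaxed molecules of the two sides at ωB97M-V/def2-TZVP//B3LYP-D3(BJ)/def2-SVP in the gas phase for the chloro member. Then comes a reaction energy of -48.3 kcal/mol in electronic energy between the separate, relaxed molecules of the two sides at ωB97M-V/def2-TZVP//B3LYP-D3(BJ)/def2-SVP in the gas phase for the bromo member. The fourth of these energies is a reaction energy of -47.3 kcal/mol in electronic energy between the separate, relaxed molecules of the two sides at ωB97M-V/def2-TZVP//B3LYP-D3(BJ)/def2-SVP in the gas phase for the nitro member.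

The geometry of the saddle point is the next thing to examine. By bond order is meant the Wiberg bond order in the IAO basis, by charge the IAO charge, at B3LYP-D3(BJ)/def2-SVP. The transition state is early in all four members. At the methylene end of the diene, in rising order of the length of C9-C5 at the transition state: the bromo member, 2.28 Å, and the chloro member, 2.28 Å, about the same; the nitro member, 2.33 Å, and the fluoro member, 2.34 Å, about the same. The substituted end shows C7-C4 at 2.24 Å at the transition state of the bromo member and C7-C4 at 2.23 Å at the transition state of the chloro member. The remaining two members show C7-C4 at 2.20 Å at the transition state of the nitro member and C7-C4 at 2.19 Å at the transition state of the fluoro member.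

How do the charges compare? At the carbon that bears the varied group, in rising order of the charge on C7 at the transition state: the bromo member, -0.18 e; the chloro member, -0.13 e; the nitro member, -0.08 e; the fluoro member, 0.18 e. The dienophile carbons of the fluoro member show C5 with a charge of -0.17 e at the transition state of the fluoro member and C4 with a charge of -0.19 e. Those of the nitro member show C5 with a charge of -0.18 e at the transition state of the nitro member and C4 with a charge of -0.16 e.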